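How far have the two new bonds come when this pair of molecules stands at its transition state? Let us put the step on the board: `FC(F)(F)[C:9]#[N+:1][S-:6].c1coc([CH:2]=[O:8])n1>>FC(F)(F)[C:9]1=[N:1][S:6][O:8][C@H:2]1c1ncco1`. As drawn, from left to right, this step is a 1,3-dipolar cycloaddition of a nitrile sulfide to a carbonyl group. This way round is one of two ways in which these two partners could add; calculation alone does not settle which way such partners take in an experiment.

We name the players next: partner A is `FC(F)(F)[C:9]#[N+:1][S-:6]`, which bears N1, S6 and C9, and partner B is `[O:8]=[CH:2]c1ncco1`, which bears C2 and O8. Now we read the drawing atom by atom. In partner A, C9 carries the trifluoromethyl group and is triply bonded to N1, and N1 is bonded to S6, with a formal positive charge on N1 and a formal negative charge on S6. In partner B, C2 is the aldehyde carbon: it holds one hydrogen, is double-bonded to O8 and is attached to the carbon between the oxygen and the nitrogen of a five-membered ring.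

Two bonds have to form, C9-C2 and S6-O8. The drawn product has a double bond between C9 and N1 and a single bond between C2 and O8. The product also has a second five-membered ring, with one sulfur, one nitrogen and one oxygen in it.

What stands open? How long are the forming bonds at the saddle point, how far has each come, and which partner gives up charge on the way there? How high is the climb, and where does the step end?

The optimised saddle point has lengths of 2.01 Å for C9-C2 and 2.40 Å for S6-O8 at the transition state. The finished ring has C9-C2 measuring 1.53 Å at the product end of the path and S6-O8 measuring 1.72 Å.

Now we turn to the electrons. Bond orders are Wiberg bond orders in the IAO basis and charges are IAO charges, at B3LYP-D3(BJ)/def2-SVP. The bond order of S6-O8 at the transition state, 0.29, is smaller than that of C9-C2, 0.42. C9-C2 stands at 44% of its change in bond order at the transition state, and S6-O8 stands at 34% of its change in bond order. The multiple bonds of the two partners show a C9-N1 bond order of 2.01 and a C2-O8 bond order of 1.51. The two forming bonds have made 39% of their change in bond order on average, and the transition state is early. Along the path the bonds change in one stage.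

And the charge? Partner A has given up 0.20 e of charge at the transition state, and partner B has taken up 0.20 e of charge at the transition state. The sulfur end of partner A carries a charge of -0.05 e on S6 at the reactant end of the path and a charge of 0.34 e on S6 at the transition state.

What does it cost to reach this point? The level is ωB97M-V/def2-TZVP//B3LYP-D3(BJ)/def2-SVP in the gas phase, the energies are given in electronic energy and a barrier is counted from the complex of the two partners, unless something else is named. The calculation gives an 18.7 kcal/mol barrier at ωB97M-V/def2-TZVP//B3LYP-D3(BJ)/def2-SVP in the gas phase, in electronic energy, above the complex of the two partners. The step ends with a reaction energy of -28.3 kcal/mol at ωB97M-V/def2-TZVP//B3LYP-D3(BJ)/def2-SVP in the gas phase, in electronic energy, between the minima at the two ends of the path.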